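`c1cncc([C:6](COC/[CH:5]=[CH:7]/[CH:9]=[CH2:3])=[CH2:1])c1`

Which bonds have to be made and which broken, between the labelled atoms C1, C3, C5, C6, C7 and C9? The drawing of the step carries the labels: `c1cncc([C:6](COC/[CH:5]=[CH:7]/[CH:9]=[CH2:3])=[CH2:1])c1>>c1cncc([C@@:6]23COC[C@H:5]2[CH:7]=[CH:9][CH2:3][CH2:1]3)c1`. The step drawn here, read from left to right, is an intramolecular Diels-Alder reaction.

The two new bonds are C3-C1 and C5-C6. No bond breaks outright in the drawing; the double bonds change places instead. C3-C9 drops to a single bond, C7-C5 drops to a single bond, and C1-C6 drops to a single bond, while C9-C7 rises to a double bond.

The reactant is one open-chain molecule that holds both reacting units. At one end stands a diene, the four carbons C5, C7, C9 and C3 in a row. C3 is a methylene end, and C5 carries one hydrogen and the connecting chain. The double bond at C5 is drawn trans. At the other end stands an alkene: C1 is a methylene end, and C6 carries the connecting chain and a pyridine ring, attached through a ring carbon one atom removed from the ring nitrogen. The chain between C5 and C6 has three atoms: a methylene, an ether oxygen and a second methylene.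

The product is a single molecule of two fused rings that share the C5-C6 bond: a six-membered ring of carbon atoms alone, and a five-membered ring that holds the oxygen. In it, C1 and C3 are both methylene carbons. C5 keeps one hydrogen. C6 has none: its four neighbours are C5, C1, the pyridine ring and a chain methylene. Both C5 and C6 are drawn as stereocentres.

Each reaction energy is taken between the reactant and the product, each at its lowest located minimum; electronic energies in the gas phase are used throughout; both levels are run on one set of geometries, from B3LYP-D3(BJ)/def2-SVP. This step's reaction energy is -25.0 kcal/mol at B3LYP-D3(BJ)/def2-SVP and -29.7 kcal/mol at ωB97M-V/def2-TZVP; that is a shift of -4.7 kcal/mol. For this class (360 counted steps), the same change of level shifts the reaction energy by -3.7 kcal/mol in the median, by -4.9 kcal/mol to -2.0 kcal/mol in eight of ten; among those counted, this step lies inside that span. With a further step of this class in hand, take 3.7 kcal/mol off the value at B3LYP-D3(BJ)/def2-SVP, and the result estimates its reaction energy at ωB97M-V/def2-TZVP, allowing 1.7 kcal/mol, that span's farthest reach from its median; such a margin covers the move from one level to the other and says nothing of the error left at the second. Worked on this step, -25.0 kcal/mol less 3.7 kcal/mol makes -28.7 kcal/mol, where ωB97M-V/def2-TZVP gives -29.7 kcal/mol; 1.0 kcal/mol apart, inside the margin.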